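`N#CC[N:1]=[N+:9]=[N-:2].C[C:4](C1CC1)=[CH2:3]`

Notes to self on what "the barrier" of this cycloaddition means. The bonds change within a ring of five atoms at the transition state: N1, N9 and N2 of the azide `N#CCN=[N+]=[N-]`, plus C3 and C4 of the alkene `C=C(C)C1CC1`. With labels the step is `N#CC[N:1]=[N+:9]=[N-:2].C[C:4](C1CC1)=[CH2:3]>>C[C@:4]1(C2CC2)[N:2]=[N:9][N:1](CC#N)[CH2:3]1`. N1 carries the cyanomethyl group, and N2 is the free end of the azide. C3 is the methylene end of the alkene, and C4 carries the methyl group and the cyclopropyl ring. N1-C3 forms and N2-C4 forms, and C3-C4 and N1-N9 each drop to a single bond. The product `C[C@@]1(C2CC2)CN(CC#N)N=N1` holds all five atoms in one new ring.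

There is one saddle point here, so how many different numbers can be quoted for its height? Which kind of energy goes with which number? Convention before anything else: the level is ωB97M-V/def2-TZVP//B3LYP-D3(BJ)/def2-SVP in the gas phase and the energies are given in electronic energy, unless something else is named; a barrier is counted from the separated molecules.

The starting number from the calculation is a barrier of 18.9 kcal/mol in electronic energy above the separated molecules at ωB97M-V/def2-TZVP//B3LYP-D3(BJ)/def2-SVP in the gas phase. That is the bare electronic value, with nothing vibrational in it.

Next kind: zero-point energy. It is the vibrational energy that a molecule keeps even in its lowest vibrational state, because its atoms are never at rest. For this step, going from electronic energy to electronic energy with zero-point energy at B3LYP-D3(BJ)/def2-SVP in the gas phase raises the barrier, counted from the separated molecules, by 1.1 kcal/mol. The saddle point then stands at a barrier of 20.0 kcal/mol in electronic energy with zero-point energy above the separated molecules at ωB97M-V/def2-TZVP//B3LYP-D3(BJ)/def2-SVP in the gas phase.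

Then the thermal terms for enthalpy: going from electronic energy to enthalpy at B3LYP-D3(BJ)/def2-SVP in the gas phase moves the barrier, counted from the separated molecules, by 0.5 kcal/mol, which counts as about the same. Quoted that way, the step has a barrier of 19.4 kcal/mol in enthalpy above the separated molecules at ωB97M-V/def2-TZVP//B3LYP-D3(BJ)/def2-SVP in the gas phase.

What does free energy do to the number? Here going from electronic energy to free energy (harmonic, 1 atm) at B3LYP-D3(BJ)/def2-SVP in the gas phase raises the barrier, counted from the separated molecules, by 14.2 kcal/mol. The computed result is a barrier of 33.1 kcal/mol in free energy (harmonic, 1 atm) above the separated molecules at ωB97M-V/def2-TZVP//B3LYP-D3(BJ)/def2-SVP in the gas phase.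

What does the treatment of the softest vibrations do to it? For this step, going from electronic energy to free energy (low modes after Grimme, 1 atm) at B3LYP-D3(BJ)/def2-SVP in the gas phase raises the barrier, counted from the separated molecules, by 14.7 kcal/mol. The step then shows a barrier of 33.6 kcal/mol in free energy (low modes after Grimme, 1 atm) above the separated molecules at ωB97M-V/def2-TZVP//B3LYP-D3(BJ)/def2-SVP in the gas phase.

Finally the standard state. In the harmonic treatment the same saddle point has a barrier of 31.2 kcal/mol in free energy (harmonic, 1 M) above the separated molecules at ωB97M-V/def2-TZVP//B3LYP-D3(BJ)/def2-SVP in the gas phase. With both changes made, the value to write down is a barrier of 31.7 kcal/mol in free energy (low modes after Grimme, 1 M) above the separated molecules at ωB97M-V/def2-TZVP//B3LYP-D3(BJ)/def2-SVP in the gas phase.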